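In `COC(=O)[C:2]1=[C:7](C2CCC2)[CH2:8][N:3]=[N:6][CH2:1]1>>COC(=O)[C:2]([C:7](C1CCC1)=[CH2:8])=[CH2:1].[N:3]#[N:6]`, a methyl ester group stands on C2 and a cyclobutyl group on C7, and these two ring carbons lie next to the reacting carbons C1 and C8. Each of C1 and C8 carries two hydrogens and no other group.

The step drawn here, read from left to right, is a retro-Diels-Alder loss of dinitrogen from a 3,6-dihydropyridazine to a diene.

What is the left side? It is one molecule, a six-membered ring of four carbons and two adjacent nitrogens. N3 and N6 share a double bond, and C2 and C7 share a second one. C8 links C7 to N3, and C1 links C2 to N6.

What stands on the right? There are two separate molecules. One is a diene free of nitrogen, whose four-carbon chain runs C1, C2, C7, C8 and has a methylene end at C1 and at C8. The other is dinitrogen, made of N3 and N6 alone.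

Which bonds change? C8-N3 breaks and C1-N6 breaks, which parts the ring from the nitrogen pair. No new bond joins atoms that were apart on the left. C8-C7 rises to a double bond, and C2-C1 rises to a double bond. C7-C2 drops to a single bond, and N6-N3 rises to a triple bond.

All energies are electronic energies in the gas phase; the geometries come from B3LYP-D3(BJ)/def2-SVP and stay the same at both levels; a reaction energy is the difference between the separate, relaxed molecules of the two sides.

The reaction energy of this step is -26.1 kcal/mol at B3LYP-D3(BJ)/def2-SVP, -33.2 kcal/mol at ωB97M-V/def2-TZVP: a shift of -7.1 kcal/mol.

In this class, with 345 steps counted, the same change of level shifts the reaction energy by -5.0 kcal/mol in the median, by -6.5 kcal/mol to -3.4 kcal/mol in eight of ten; this step, one of those counted, lies under that span.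

For a further step in this class, the estimate of the reaction energy at ωB97M-V/def2-TZVP is the value at B3LYP-D3(BJ)/def2-SVP less 5.0 kcal/mol, usually to within 1.6 kcal/mol (how far that span reaches from its median); the margin tells how well the one level can stand in for the other in this class, not how accurate either is.

Applied to this step, the rule turns -26.1 kcal/mol into -31.1 kcal/mol (less 5.0 kcal/mol), where ωB97M-V/def2-TZVP gives -33.2 kcal/mol, 2.1 kcal/mol away, outside the margin.

How often such an estimate holds was counted on some computed cases of the class; for further cases it may hold less often.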